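`CC(C)[C:7]#[CH:6].Cl[B:2](Cl)[Cl:4]>>CC(C)/[C:7](=[CH:6]/[Cl:4])[B:2](Cl)Cl`

`FC(F)(F)[C:7]#[CH:6].Cl[B:2](Cl)[Cl:4]>>FC(F)(F)/[C:7](=[CH:6]/[Cl:4])[B:2](Cl)Cl`

Taken from left to right as drawn, each of the two reactions is a haloboration of an alkyne, boron and the halogen adding to one side over four centres.

Same in the isopropyl member and the trifluoromethyl member: the left-hand side has two molecules, and one of them is boron trichloride, with B2 bonded to three chlorines, Cl4 among them. The other is a terminal alkyne, with C6 as the end carbon, still carrying its hydrogen, and C7 as the inner carbon. Each right-hand side is a single molecule, an alkene with a dichloroboryl group on C7 and Cl4 on C6; as drawn, B2 and Cl4 stand on the same side of the double bond. Bond changes, told once for both: C7-B2 forms, C6-Cl4 forms, and B2-Cl4 breaks. C7-C6 is drawn triple on the left and double on the right. Now the one change between members: the group on C7 is an isopropyl group in the isopropyl member and a trifluoromethyl group in the trifluoromethyl member. On both sides of each reaction, this group is attached directly to C7, an atom whose bonds change. That puts it next to C6, also an atom whose bonds change.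

Only the kind of energy changes; level and medium stay B3LYP-D3(BJ)/def2-SVP and the gas phase; two reaction energies within 1.0 kcal/mol of each other are too close to call; otherwise the more negative one is named as the lower; one definition serves both members: right-hand side less left-hand side, taken between the separate, relaxed molecules of the two sides; the same structures, optimised at B3LYP-D3(BJ)/def2-SVP, are used for both kinds of energy, and the harmonic frequencies come from that level; each free energy is that of ideal gases at 1 atm and 298.15 K; a product that is one molecule has less free motion than the two reactants had, and only the free energy counts that loss of entropy.

The isopropyl member's reaction energy in electronic energy amounts to -18.8 kcal/mol, the trifluoromethyl member's to -25.7 kcal/mol; the trifluoromethyl member's reaction energy is the lower of the two, by 6.9 kcal/mol.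

The reaction energies in free energy are -5.6 kcal/mol (the isopropyl member) and -12.7 kcal/mol (the trifluoromethyl member); the two differ by 7.1 kcal/mol, with the trifluoromethyl member the lower.

The difference, the trifluoromethyl member's reaction energy less the isopropyl member's, is itself a reaction energy: that of a formal exchange, the trifluoromethyl member's reaction run forwards and the isopropyl member's run backwards.

On going from electronic energy to free energy the reaction energy of the isopropyl member shifts by +13.2 kcal/mol, the one of the trifluoromethyl member by +13.0 kcal/mol; the difference between the two changes by 0.2 kcal/mol, from -6.9 kcal/mol to -7.1 kcal/mol.

From 61 reactions of this class 52 pairs were formed and counted: a reaction energy shifts by 14.0 kcal/mol in the median, a difference by 0.4 kcal/mol (sizes only); eight in ten differences change by 0.8 kcal/mol at most; a lower member can be named in electronic energy in 28 pairs: in free energy the same member is lower in 25, the other in none, and the call is too close in 3; the pairs counted for the class include this pair.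

For a pair of the class that was not counted, the difference in electronic energy serves as the estimate in free energy, to within 0.8 kcal/mol eight times out of ten; in 25 of the 28 ranked pairs the lower member stays the same; one reaction energy alone shifts by 14.0 kcal/mol in the median, at least double the 0.4 kcal/mol of a difference; agreement between the two settings is counted; the accuracy of the harmonic treatment is a separate matter.

This pair: a change of 0.2 kcal/mol in the difference, within the 0.8 kcal/mol that covers eight pairs in ten; in electronic energy as in free energy, the lower reaction energy belongs to the trifluoromethyl member.

How often such an estimate holds was counted on some computed cases of the class; for further cases it may hold less often.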